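Nothing here is taken on trust, so start with the drawing. In `c1ccc([C:7]([CH:8]=[C:2]=[O:10])=[O:9])cc1` a phenyl ring sits on C7, and C7 carries the carbonyl oxygen O9. C8 bears one hydrogen and links C7 to the ketene carbon C2, which is doubly bonded to O10. In `Cl[C:1]#[CH:6]` chlorine sits on C1, while C6 bears hydrogen. The whole change as drawn is `c1ccc([C:7]([CH:8]=[C:2]=[O:10])=[O:9])cc1.Cl[C:1]#[CH:6]>>Cl[c:1]1[o:9][c:7](-c2ccccc2)[cH:8][c:2](=[O:10])[cH:6]1`. As drawn, from left to right, this step is a [4+2] cycloaddition of an alpha-oxoketene with an alkyne to a 4H-pyran-4-one. Two bonds form, O9-C1 and C2-C6. In the drawn ring C7-C8 rises to a double bond, while O9-C7 and C8-C2 drop to single bonds and C1-C6 drops from a triple to a double bond. Phenyl stays on C7 and chlorine stays on C1, so in `[O:10]=[c:2]1[cH:6][c:1](Cl)[o:9][c:7](-c2ccccc2)[cH:8]1` both of these carbons are joined to the ring oxygen O9.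

What might one read from these structures alone? The forecaster reasoned that C2 would be strongly electrophilic and the natural point of first contact. It reasoned that the chlorine lone pairs would make C6 the nucleophilic end of the alkyne. The forecaster expected C2-C6 to change before O9-C1, and it thought that O9-C1 would be completed only on the descent to the ring. The forecaster pictured a path in two stages around a single saddle. The forecaster argued that an alkyne should be a poorer partner than an alkene, and it thought that the barrier should not be low. The forecaster judged that the transition state would be central.

Now the calculation, with its conventions. Here, energies are given in electronic energy at B3LYP-D3(BJ)/def2-SVP in the gas phase, unless something else is named, and a barrier is counted from the complex of the two partners. Throughout, bond orders are Wiberg bond orders in the IAO basis.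

What do O9-C1 and C2-C6 look like on the climb? At 25% of the stretch of the path in which the bonds change the electronic energy at B3LYP-D3(BJ)/def2-SVP in the gas phase is 18.9 kcal/mol above the complex of the two partners, with O9-C1 at 2.31 Å (bond order 0.10), C2-C6 at 2.13 Å (0.26). And where is the saddle itself? The transition state lies at 30% of the stretch of the path in which the bonds change. The blind forecast that the transition state would be central does not hold: the two forming bonds have made 22% of their change in bond order at the transition state, on average: by that measure (under 40% early, over 60% late) it is early; where it lies on the way, in per cent of the stretch, is another measure.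

How high is that saddle above the complex? The calculation puts it as a barrier in electronic energy above the complex of the two partners at ωB97M-V/def2-TZVP//B3LYP-D3(BJ)/def2-SVP in the gas phase that comes to 25.9 kcal/mol. Beside it stands a barrier in electronic energy above the complex of the two partners at B3LYP-D3(BJ)/def2-SVP in the gas phase that comes to 19.3 kcal/mol. The blind forecast of 24.0 kcal/mol for the barrier in electronic energy above the complex of the two partners at B3LYP-D3(BJ)/def2-SVP in the gas phase came out 4.7 kcal/mol too high.

Which bond moves first, C2-C6 or O9-C1? The blind forecast that C2-C6 would change before O9-C1 along the path holds: along the path C2-C6 changes before O9-C1. At what point does each bond pass the middle of its change? C2-C6 reaches half of its change at 43% of the stretch of the path in which the bonds change, and O9-C1 reaches half of its change at 61% of that stretch. How many stages does the path have? The blind forecast that the path would run in two stages does not hold: the path has a single stage.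

How far have O9-C1 and C2-C6 come past the saddle? At 76% of the stretch of the path in which the bonds change the electronic energy at B3LYP-D3(BJ)/def2-SVP in the gas phase is 16.7 kcal/mol below the complex of the two partners, with O9-C1 at 1.77 Å (bond order 0.74), C2-C6 at 1.59 Å (0.92). The point at 76% of that stretch is not the path's end: its energy stands 47.0 kcal/mol above the minimum at the product end of the path. The whole path carries a reaction energy in electronic energy between the minima at the two ends of the path at B3LYP-D3(BJ)/def2-SVP in the gas phase that comes to -63.7 kcal/mol.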